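Notes on a pair, benzyl against (trimethylsilyl)methyl. The benzyl member: `[N-:4]=[N+:8]=[O:5].c1ccc(CC[C:3]#[CH:2])cc1>>c1ccc(CC[c:3]2[n:4][n:8][o:5][cH:2]2)cc1`. The (trimethylsilyl)methyl member: `[N-:4]=[N+:8]=[O:5].C[Si](C)(C)CC[C:3]#[CH:2]>>C[Si](C)(C)CC[c:3]1[n:4][n:8][o:5][cH:2]1`. Taken from left to right as drawn, each of the two reactions is a 1,3-dipolar cycloaddition of nitrous oxide to an alkyne.

One change separates the two drawings: the benzyl member carries a benzyl group where the (trimethylsilyl)methyl member carries a (trimethylsilyl)methyl group. Left-hand side of each: two molecules, nitrous oxide with its chain N4, N8, O5, and a terminal alkyne with the triple bond C2-C3, where C2 bears the hydrogen and C3 bears the side chain. Right-hand side of each: one molecule, with a ring of five atoms running C3, N4, N8, O5, C2 and back to C3. For both members, the new bonds are O5-C2 and N4-C3, two bonds that form and close the ring. No bond is gone outright: C2-C3 is triple on the left and a ring bond on the right, and O5-N8 and N8-N4 are drawn double on the left and stand as ring bonds on the right. The formal charges on N4 and N8 are absent on the right. The changed group sits further off, on neither C2 nor C3 and next to neither: on both sides one methylene stands between it and C3.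

Right-hand side less left-hand side, taken between the separate, relaxed molecules of the two sides: that is either member's reaction energy; the four numbers rest on the structures optimised at B3LYP-D3(BJ)/def2-SVP; two reaction energies within 1.0 kcal/mol of each other are too close to call; otherwise the more negative one is named as the lower; neither the kind of energy nor the medium changes: each number is an electronic reaction energy in the gas phase. The reaction energies at B3LYP-D3(BJ)/def2-SVP are -46.0 kcal/mol (the benzyl member) and -46.0 kcal/mol (the (trimethylsilyl)methyl member), one and the same value to the tenth: no lower member is named. The benzyl member has a reaction energy of -46.5 kcal/mol at ωB97M-V/def2-TZVP, the (trimethylsilyl)methyl member one of -45.4 kcal/mol; the two differ by 1.1 kcal/mol, with the benzyl member the lower. Run the (trimethylsilyl)methyl member's reaction forwards and the benzyl member's backwards, on paper: the energy of that exchange is the (trimethylsilyl)methyl member's reaction energy less the benzyl member's. On going from B3LYP-D3(BJ)/def2-SVP to ωB97M-V/def2-TZVP the reaction energy of the benzyl member shifts by -0.5 kcal/mol, the one of the (trimethylsilyl)methyl member by +0.6 kcal/mol; the difference between the two changes by 1.1 kcal/mol, from 0.0 kcal/mol to +1.1 kcal/mol. Within the class (30 counted pairs from 31 reactions), this change of level shifts a reaction energy by 0.4 kcal/mol and the difference within a pair by 0.3 kcal/mol, median sizes; in eight pairs out of ten the difference changes by at most 0.6 kcal/mol; ranking is possible at B3LYP-D3(BJ)/def2-SVP for 13 pairs: at ωB97M-V/def2-TZVP the ranking comes out the same in 11, opposite in none, too close to call in 2; the pairs counted for the class include this pair. On a further pair from this class, estimate the difference at ωB97M-V/def2-TZVP by the one at B3LYP-D3(BJ)/def2-SVP; eight times out of ten the two lie within 0.6 kcal/mol; the lower member stays the lower in 11 of 13 pairs that can be ranked; single reaction energies are shifted more, but less than twice as much: 0.4 kcal/mol against 0.3 kcal/mol in the median; the accuracy of either level is not what these counts test. Held against that rule, this pair's difference changes by 1.1 kcal/mol, outside the rule's 0.6 kcal/mol; and a ranking is possible at ωB97M-V/def2-TZVP (the benzyl member lower) but not at B3LYP-D3(BJ)/def2-SVP.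

How often such an estimate holds was counted on some computed cases of the class; for further cases it may hold less often.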